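`C[C:3](C)(O)[C:6](=[O:9])[C:2](=O)O`

Two methyl groups and a hydroxyl group sit on C3, C2 is the carbon of a carboxylic acid group, and the ketone carbon C6, carrying O9, stands between them: `C[C:3](C)(O)[C:6](=[O:9])[C:2](=O)O>>[O+:9]#[C-:6].C[C:3](C)(O)[C:2](=O)O`. The class of this step gathers steps that start from one molecule, drawn from two public data sets and recomputed alike, in each of which, as here, a carbon-carbon bond forms, two carbon-carbon bonds break and a carbon-oxygen double bond becomes a triple bond. For the class it counts which bonds change and which of them share an atom, nothing else in the molecule; no member has more than 10 non-hydrogen atoms.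

The reactant, `C[C:3](C)(O)[C:6](=[O:9])[C:2](=O)O`, is an alpha-keto acid with a tertiary alcohol carbon on the ketone side. C6 is the sole atom linking C3 to C2 in this chain, and no bond joins those two atoms as drawn. C3-C6 breaks and C2-C6 breaks, which takes C6 and O9 out of the molecule as one unit. C6-O9, drawn double in the reactant, is drawn triple in the small product, carbon monoxide, `[C-:6]#[O+:9]`, with a formal positive charge on O9 and a formal negative charge on C6. C6 there has O9 as its sole neighbour. The new bond is C3-C2, and the other product, `C[C:3](C)(O)[C:2](=O)O`, is an alpha-hydroxy acid in which C3 bears the acid carbon directly, beside its two methyl groups and its hydroxyl group. C2 now bears C3 where it bore C6. At the saddle point three of the four labelled atoms form a ring, and the other labelled atom lies outside it.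

Counted from the minimum at the reactant end of the path: electronic energies, gas phase, geometries from B3LYP-D3(BJ)/def2-SVP throughout. From B3LYP-D3(BJ)/def2-SVP to ωB97M-V/def2-TZVP this step's barrier goes from 60.3 kcal/mol to 65.7 kcal/mol: by +5.4 kcal/mol. The class's own record, 37 steps computed alike: a median move of +1.0 kcal/mol, eight of ten from -2.5 kcal/mol to +5.0 kcal/mol: this step lies over the upper end of that span. A median move of +1.0 kcal/mol is less than the scatter around it: the allowance counts for more than the median; take the barrier at B3LYP-D3(BJ)/def2-SVP of a next step computed alike and add the median of its class; the barrier at ωB97M-V/def2-TZVP should lie within 4.0 kcal/mol of that: eight of ten or more of the counted steps lay inside. For this step the sum of 60.3 kcal/mol and the median is 61.3 kcal/mol; the barrier at ωB97M-V/def2-TZVP is 65.7 kcal/mol, 4.4 kcal/mol away, outside the allowance; without the median the distance is 5.4 kcal/mol. This step is one of the 37 steps counted.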